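`FC(F)[C:4]1=[CH:8][C:2](=[O:3])[C:6](=[O:9])[O:10]1>>FC(F)[C:4]([CH:8]=[C:2]=[O:3])=[O:10].[C-:6]#[O+:9]`

`c1ccc([C:4]2=[CH:8][C:2](=[O:3])[C:6](=[O:9])[O:10]2)cc1>>c1ccc([C:4]([CH:8]=[C:2]=[O:3])=[O:10])cc1.[C-:6]#[O+:9]`

Read from left to right, both reactions drawn here are of one class: each is a loss of carbon monoxide from a furan-2,3-dione to an alpha-oxoketene.

Only the group on C4 differs between the two structures: the difluoromethyl member carries a difluoromethyl group there, the phenyl member a phenyl group. Each starting molecule is a five-membered ring of four carbons and one oxygen, running C4, C8, C2, C6, O10 and back to C4. C8 bears one hydrogen and is joined to C4 by a double bond. C2 and C6 sit side by side as two carbonyl carbons, with O3 on C2 and O9 on C6, and C6 is also bonded to the ring oxygen O10. In both members two bonds break: O10-C6 and C6-C2. That takes C6 and O9 out of the ring as carbon monoxide, and C6-O9 becomes a triple bond. The ring opens into a chain. O10-C4 rises to a double bond, C8-C4 drops to a single bond, and C2-C8 rises to a double bond, so C8, C2 and O3 form the ketene end of the product. The changed group stays on C4. C4 is an end of neither breaking bond; it stands next to O10, whose bond to C6 breaks. The organic product of each member is the alpha-oxoketene that keeps this group on the new carbonyl carbon C4.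

Every barrier below is computed at B3LYP-D3(BJ)/def2-SVP in the gas phase; no structure is optimised anew for the other kind of energy: geometries and harmonic frequencies are those of B3LYP-D3(BJ)/def2-SVP; no lower barrier is named where the two lie within 1.0 kcal/mol; the zero of both barriers is the reactant at its lowest located minimum; zero-point-corrected means that the zero-point energy of the harmonic vibrations is added to the electronic energy.

In electronic energy, the difluoromethyl member has a barrier of 23.9 kcal/mol and the phenyl member one of 28.5 kcal/mol, a gap of 4.6 kcal/mol with the difluoromethyl member as the lower.

The barriers in the zero-point-corrected energy are 21.3 kcal/mol for the difluoromethyl member and 25.8 kcal/mol for the phenyl member: the difluoromethyl member has the lower one, by 4.5 kcal/mol.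

From electronic energy to the zero-point-corrected energy the difluoromethyl member's barrier moves by -2.6 kcal/mol and the phenyl member's by -2.7 kcal/mol; with its sign, as the phenyl member's barrier less the difluoromethyl member's, the gap reads +4.6 kcal/mol and then +4.5 kcal/mol: a move of 0.1 kcal/mol.

Across 345 counted pairs of 238 reactions in this class, a single barrier moves by a median of 2.8 kcal/mol, the gap of a pair by a median of 0.1 kcal/mol, signs left aside; eight of ten gaps keep within 0.2 kcal/mol; 196 of the pairs have a gap that is called in electronic energy: in the zero-point-corrected energy the order is kept in 191 of these, turned round in none and too close to call in 5; this pair is one of those counted.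

For a further pair of this class, what the gap is in electronic energy serves as the estimate in the zero-point-corrected energy, and 0.2 kcal/mol is what eight of ten keep within; the barriers themselves move at least twice as far: 2.8 kcal/mol in the median against 0.1 kcal/mol; how true the harmonic treatment is lies outside these numbers.

This pair's gap moves by 0.1 kcal/mol, within the 0.2 kcal/mol that eight of ten keep; the difluoromethyl member has the lower barrier in electronic energy and in the zero-point-corrected energy alike: the order holds.

How often such an estimate holds was counted on some computed cases of the class; for further cases it may hold less often.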